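`CC(C)[n:8]1[n:7][c:1](C)[o:4][c:2]1=O`

An isopropyl group sits on N8, a methyl group sits on C1, and C2 carries a carbonyl oxygen outside the ring, in the step drawn as `CC(C)[n:8]1[n:7][c:1](C)[o:4][c:2]1=O>>CC(C)[N-:8][N+:7]#[C:1]C.O=[C:2]=[O:4]`. The step drawn here, read from left to right, is a loss of carbon dioxide from a 1,3,4-oxadiazol-2(3H)-one to a nitrile imine.

What does the reactant look like? It is a single five-membered ring, and its ring atoms run N8, N7, C1, O4, C2 and back to N8. Three heteroatoms stand in that ring: two adjacent nitrogens and one oxygen. N8 is the ring nitrogen that bears a carbon substituent, the isopropyl group, while N7 bears none. O4 links C1 and C2. The reactant carries no formal charges.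

What stands on the right-hand side? Two molecules stand there. One is carbon dioxide, made of C2, O4 and the carbonyl oxygen. The other holds all the remaining atoms: the methyl group on C1, C1 joined to N7, and N7 joined to N8, which keeps its isopropyl group. As drawn, N7 carries a formal positive charge and N8 a formal negative charge.

Which bonds break? Two bonds break, C1-O4 and N8-C2, and no bond forms between atoms that were apart. Each of the two joins a ring atom to the carbon dioxide unit: O4 is that unit's end of the first, C2 its end of the second. Cutting both lifts C2 and O4 out of the ring as one unit.

Which bonds stay? C2-O4 stays, and in carbon dioxide it is drawn as a double bond. C1-N7 stays as well, and in the nitrile imine it is drawn as a triple bond. N7 and N8 remain bonded to each other from end to end.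

What stands at the ends of the two breaking bonds? At C1-O4, the carbon end holds the methyl group, and O4 holds nothing beyond its two ring neighbours. At N8-C2, the nitrogen end holds the isopropyl group, and the carbon end holds the carbonyl oxygen. The carbon of the isopropyl group that is bonded to N8 bears two methyl groups and a hydrogen.

Counted from the minimum at the reactant end of the path, the energies are electronic, at B3LYP-D3(BJ)/def2-SVP in the gas phase; how far a bond has come is measured by the share made of its change in Wiberg bond order from end to end of the path. The barrier comes to 54.9 kcal/mol, the reaction energy to +44.1 kcal/mol. The saddle point has C1-O4 at 2.49 Å (bond order 0.10) and N8-C2 at 1.67 Å (bond order 0.62).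

The 89 steps of its class, computed alike, have a median of 70% for how far the two breaking bonds have come at the saddle point, and eight of ten lie between 68% and 70%; here it is 69% on the mean: this step lies at the lower edge of that span, within a point of its end. Up to a reaction energy of +38.3 kcal/mol, their median, these steps make up the less uphill half, with saddle points at a median of 70%; the other half at 69%: within a point of each other: in this class the two halves do not part; this step is of the more uphill half. Its class beside two others computed alike, in the order of their median reaction energies; each gives that median and the median of how far the bonds have come at the saddle points: a 1,3-dipolar cycloaddition of a nitrile oxide to an alkyne, 129 steps: -76.2 kcal/mol, 18%; a 1,3-shift of boron from carbon to oxygen in an alpha-boryl ketone, 59 steps: -13.4 kcal/mol, 52%; this step's class, 89 steps: +38.3 kcal/mol, 70%. Over the steps of this step's class the bond in C1-O4's place is the further along at the saddle point in 99 of every 100, the one in N8-C2's place in 0; in 1 the two are level or no call can be made; in this step C1-O4 is the further along. A next step of this step's class has 2 points to allow for around the class's median: eight of ten or more of its steps keep within that.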